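To the forecaster the first thing in sight was a fragmentation: the five-membered ring should give up sulfur dioxide and its four carbons should become a conjugated diene. The drawn reaction is `O=[S:5]1(=O)[CH2:4][CH:7]=[CH:2][C@@H:8]1Br>>O=[S:5]=O.Br/[CH:8]=[CH:2]/[CH:7]=[CH2:4]`. Sulfur S5 sits in the ring between C4 and C8, C8 carries the bromine, and C4 is a methylene end. The bonds C4-S5 and C8-S5 break, C4-C7 and C2-C8 each rises to a double bond, and C7-C2 drops to a single bond.

What has to be known about this step? The forecaster reasoned that both carbon-sulfur bonds would go in a single event. It reasoned that the barrier would depend on how much carbon-sulfur bonding had to be given up before the diene and the sulfur-oxygen bonds of free sulfur dioxide could repay it. The forecaster argued that the bromine on C8 should ease the cleavage at that carbon and should lower the barrier. The same bromine should let C8-S5 stretch further than C4-S5, which sits on the unsubstituted methylene end and would stretch less. The forecaster judged that broken carbon-sulfur bonds beside an unfinished diene would make the transition state central.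

Where do the two bonds start? The calculation starts from C4-S5 measuring 1.84 Å at the reactant end of the path and C8-S5 measuring 1.87 Å. How far have they stretched at the top of the climb? The optimised structure there has C4-S5 measuring 2.20 Å at the transition state. The forecast of 2.30 Å for C4-S5 was 0.10 Å too long, which counts as a hit. For the second bond, the saddle point shows C8-S5 measuring 2.40 Å. The forecast of 2.60 Å for C8-S5 was 0.20 Å too long.

How high is that climb? A height needs a stated convention: unless something else is named, an energy here is an electronic energy at ωB97X-D/def2-TZVP on geometries from B3LYP-D3(BJ)/def2-SVP in the gas phase, and a barrier is counted from the reactant at its lowest located minimum. Computed, the step has a barrier in electronic energy above the reactant at its lowest located minimum at ωB97X-D/def2-TZVP//B3LYP-D3(BJ)/def2-SVP in the gas phase that comes to 30.4 kcal/mol. The blind forecast of 30.0 kcal/mol for the barrier in electronic energy above the reactant at its lowest located minimum at ωB97X-D/def2-TZVP//B3LYP-D3(BJ)/def2-SVP in the gas phase was 0.4 kcal/mol too low, which counts as a hit. And what does the finished fragmentation cost? The ledger closes with an 11.8 kcal/mol reaction energy in electronic energy between the separate, relaxed molecules of the two sides at ωB97X-D/def2-TZVP//B3LYP-D3(BJ)/def2-SVP in the gas phase.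

How much bonding is left at the saddle point? The bond orders are of Wiberg's kind, in the IAO basis and the charges are IAO charges, at B3LYP-D3(BJ)/def2-SVP. The two bonds to sulfur retain a C4-S5 bond order of 0.41 at the transition state and a C8-S5 bond order of 0.29. The carbon chain has a C4-C7 bond order of 1.33, a C2-C8 bond order of 1.37 and a C7-C2 bond order of 1.51. How far along the way is that? C4-S5 has covered 45% of the way to its product bond order, and C8-S5 has covered 60% of the way to its product bond order. The two breaking bonds have made 53% of their change in bond order on average.

Where has the charge gone meanwhile? Sulfur shows a charge of 1.91 e on S5 at the reactant end of the path beside a charge of 1.54 e on S5 at the transition state. C4 shows a charge of -0.44 e on C4 at the reactant end of the path beside a charge of -0.35 e on C4 at the transition state. C8 shows a charge of -0.34 e on C8 at the reactant end of the path beside a charge of -0.25 e on C8 at the transition state.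

Does anything interrupt the path? The path has a single stage. Last comes the look of the saddle point. The blind forecast that the transition state would be central holds: this is a central transition state.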